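In `C[C:5]1(C)[CH:2]=[CH:7][C:4](C(F)F)=[CH:6][S:3]1>>C[C:5](C)=[CH:2]/[CH:7]=[C:4](/C(F)F)[CH:6]=[S:3]`, two methyl groups sit on the saturated ring carbon C5, right next to the sulfur atom S3, and a difluoromethyl group sits on C4. The drawn reactant has a six-membered ring with one sulfur atom. Around that ring, C5 is bonded to S3 and C2, C2 is doubly bonded to C7, C7 is joined to C4, C4 is doubly bonded to C6, and C6 is joined to S3.

As drawn, from left to right, this step is a six-electron ring opening of a 2H-thiopyran, in which the bond from sulfur to the saturated ring carbon breaks, to an open-chain thiocarbonyl compound with a cis middle double bond.

S3-C5 breaks. S3-C6, C5-C2 and C7-C4 each rise to a double bond, and C2-C7 and C4-C6 each drop to a single bond. In the drawn chain, C5 carries its two methyl groups on a double bond, S3 stands at the far end, and the difluoromethyl group stays on the inner carbon C4.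

From the structures, the two methyl groups on C5 should weaken the breaking bond. The alkene developing at C5 should also stabilise the transition state, so the barrier should be lowered. The forecaster reasoned that opening the ring would trade a strong sulfur-carbon single bond for a weak sulfur-carbon pi bond. Conjugation along the open chain should recover part of that cost but not all of it. The forecaster concluded that the reaction would be clearly endothermic.

Unless something else is named, an energy here is an electronic energy at ωB97M-V/def2-TZVP on geometries from B3LYP-D3(BJ)/def2-SVP in the gas phase and a barrier is counted from the reactant at its lowest located minimum. How high is the climb to the saddle point? The calculation gives a barrier of 32.2 kcal/mol at ωB97M-V/def2-TZVP//B3LYP-D3(BJ)/def2-SVP in the gas phase, in electronic energy, above the reactant at its lowest located minimum. The blind forecast of 27.0 kcal/mol for the barrier in electronic energy above the reactant at its lowest located minimum at ωB97M-V/def2-TZVP//B3LYP-D3(BJ)/def2-SVP in the gas phase came out 5.2 kcal/mol too low.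

The same saddle point carries other numbers as the kind of energy changes. Zero-point energy enters next, and the climb stands at a barrier of 30.7 kcal/mol at ωB97M-V/def2-TZVP//B3LYP-D3(BJ)/def2-SVP in the gas phase, in electronic energy with zero-point energy, above the reactant at its lowest located minimum. The thermal terms then give a barrier of 30.8 kcal/mol at ωB97M-V/def2-TZVP//B3LYP-D3(BJ)/def2-SVP in the gas phase, in enthalpy, above the reactant at its lowest located minimum. The harmonic treatment of all modes gives a barrier of 30.1 kcal/mol at ωB97M-V/def2-TZVP//B3LYP-D3(BJ)/def2-SVP in the gas phase, in free energy (harmonic, 1 atm), above the reactant at its lowest located minimum. Treating the low modes after Grimme gives a barrier of 30.3 kcal/mol at ωB97M-V/def2-TZVP//B3LYP-D3(BJ)/def2-SVP in the gas phase, in free energy (low modes after Grimme, 1 atm), above the reactant at its lowest located minimum.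

A standard state names the reference at which each species enters a free energy, and for a dissolved species that reference is a fixed molar concentration in place of a fixed gas pressure. The harmonic free energy on that reference comes to a barrier of 30.1 kcal/mol at ωB97M-V/def2-TZVP//B3LYP-D3(BJ)/def2-SVP in the gas phase, in free energy (harmonic, 1 M), above the reactant at its lowest located minimum. Its counterpart with the Grimme treatment comes to a barrier of 30.3 kcal/mol at ωB97M-V/def2-TZVP//B3LYP-D3(BJ)/def2-SVP in the gas phase, in free energy (low modes after Grimme, 1 M), above the reactant at its lowest located minimum.

The path ends at the open chain. The step shows a 24.7 kcal/mol reaction energy at ωB97M-V/def2-TZVP//B3LYP-D3(BJ)/def2-SVP in the gas phase, in electronic energy, between the minima at the two ends of the path. It also shows a 19.5 kcal/mol reaction energy at B3LYP-D3(BJ)/def2-SVP in the gas phase, in electronic energy, between the minima at the two ends of the path. The reaction has a 19.1 kcal/mol reaction energy at ωB97M-V/def2-TZVP//B3LYP-D3(BJ)/def2-SVP in the gas phase, in electronic energy, between the reactant and the product, each at its lowest located minimum. The blind forecast of 12.0 kcal/mol for the reaction energy in electronic energy between the reactant and the product, each at its lowest located minimum at ωB97M-V/def2-TZVP//B3LYP-D3(BJ)/def2-SVP in the gas phase came out 7.1 kcal/mol too low.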